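Groups at the reacting atoms, as drawn: `[CH2:1]=[NH+:6][CH2-:2].CN(C)/[CH:7]=[CH:8]/C=O>>CN(C)[C@H:7]1[CH2:1][NH:6][CH2:2][C@@H:8]1C=O`. The step drawn here, read from left to right, is a 1,3-dipolar cycloaddition of an azomethine ylide to an alkene. On the left side, the azomethine ylide carries only hydrogens on its carbon ends: C1 and C2 are both methylene groups, with N6 between them bearing one hydrogen. C1 is double-bonded to N6. The formal charges are plus on N6 and minus on C2, and the molecule as a whole has no net charge. The alkene is the other molecule on that side: C7 carries a dimethylamino group, C8 carries a formyl group, each of the two carbons also has one hydrogen, and the two groups stand trans across C7-C8 as drawn. On the right side there is one neutral molecule, a saturated ring of five atoms, in the order C7, C1, N6, C2, C8. Two bonds form: C1-C7 is a new bond and C2-C8 is a new bond. C1-N6 drops to a single bond. C7-C8 drops to a single bond. The formal charges on N6 and C2 are gone, and N6 is a ring amine nitrogen. C7 and C8 are stereocentres in the product, each drawn with a defined configuration. Both levels are run on one set of geometries, from B3LYP-D3(BJ)/def2-SVP; each reaction energy is taken between the separate, relaxed molecules of the two sides; the energies are electronic, in the gas phase. For this step the calculation gives a reaction energy of -49.0 kcal/mol at B3LYP-D3(BJ)/def2-SVP and of -43.8 kcal/mol at B3LYP-D3(BJ)/def2-TZVP, a shift of +5.2 kcal/mol. In this class, with 449 steps counted, the same change of level shifts the reaction energy by +6.7 kcal/mol in the median, by +5.9 kcal/mol to +8.0 kcal/mol in eight of ten; among those counted, this step lies under that span. Given a further step of the class, the reaction energy at B3LYP-D3(BJ)/def2-TZVP is estimated as the one at B3LYP-D3(BJ)/def2-SVP plus 6.7 kcal/mol; the margin is 1.3 kcal/mol (how far the span above reaches from its median); that margin is on the change of level alone. Applied to this step, the rule turns -49.0 kcal/mol into -42.3 kcal/mol (plus 6.7 kcal/mol), against -43.8 kcal/mol at B3LYP-D3(BJ)/def2-TZVP; 1.5 kcal/mol apart, outside the margin. B3LYP-D3(BJ)/def2-TZVP puts this step's reaction energy too high: on the same geometries ωB97M-V/def2-TZVP gives -58.8 kcal/mol.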